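In the reaction as drawn, `C1CO[B:7]([CH2:8][CH:5]=[CH2:1])O1.CCC[CH:4]=[O:9]>>CCC[C@@H:4]([CH2:1][CH:5]=[CH2:8])[O:9][B:7]1OCCO1`, boron B7 sits in a five-membered ring with two oxygen atoms and also bears the methylene carbon C8. C8 is joined to C5, and C5 carries a double bond to the terminal methylene carbon C1. The aldehyde has a propyl chain and a hydrogen on its carbonyl carbon C4, whose double bond goes to O9.

As drawn, from left to right, this step is an allylboration of an aldehyde.

As drawn, C1-C4 and B7-O9 form and C8-B7 breaks. C1-C5 drops to a single bond, C5-C8 rises to a double bond, and O9-C4 drops to a single bond.

The forecaster reasoned that a breaking bond should lag behind the forming bonds, and it expected C1-C4 to change before C8-B7. The forecaster reasoned that trading the carbonyl and boron-carbon bonds for a stronger boron-oxygen bond and a new carbon-carbon bond would release energy, so it expected an early transition state. The forecaster pictured a cyclic rearrangement with one transition state and no intermediate, and it expected the path to run in one stage. It reasoned that the propyl chain would neither raise nor lower the barrier much, and that the ring oxygens should temper the acidity of boron.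

The discussion now turns to the calculated path. Energies are given in electronic energy at B3LYP-D3(BJ)/def2-SVP in the gas phase, unless something else is named, and a barrier is counted from the complex of the two partners. The charges are IAO charges and the bond orders are of Wiberg's kind, in the IAO basis.

The atoms to look at are C1 and C4, B7 and O9, and C8 with B7. 2% into the stretch of the path in which the bonds change, the electronic energy at B3LYP-D3(BJ)/def2-SVP in the gas phase stands at 3.3 kcal/mol above the complex of the two partners; C1-C4 is 2.92 Å long (bond order 0.03), B7-O9 is 2.18 Å long (0.18), C8-B7 is 1.59 Å long (0.93).

Where does the transition state lie? The transition state lies at 51% of the stretch of the path in which the bonds change.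

How far have C1-C4, B7-O9 and C8-B7 changed there? The blind forecast that the transition state would be early holds: the three forming and breaking bonds have made 37% of their change in bond order at the transition state, on average: by that measure (under 40% early, over 60% late) it is early; where it lies on the way, in per cent of the stretch, is another measure.

The climb to this saddle point comes out as a 12.3 kcal/mol barrier in electronic energy above the complex of the two partners at ωB97M-V/def2-TZVP//B3LYP-D3(BJ)/def2-SVP in the gas phase. Beside it stands an 8.9 kcal/mol barrier in electronic energy above the complex of the two partners at B3LYP-D3(BJ)/def2-SVP in the gas phase. The blind forecast of 17.0 kcal/mol for the barrier in electronic energy above the complex of the two partners at B3LYP-D3(BJ)/def2-SVP in the gas phase lies 8.1 kcal/mol over the calculated value.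

Do the bonds change together or one after the other? Along the path C8-B7 lags behind B7-O9. Concerning C1-C4 and C8-B7, the blind forecast that C1-C4 would change before C8-B7 along the path stays open: the calculation does not settle it. The forecast that the path would run in one stage does not hold: the path runs in two stages through a single transition state, with no minimum between them.

Then attention turns to C8-B7 and C1-C4 once more. 98% into the stretch of the path in which the bonds change, the electronic energy at B3LYP-D3(BJ)/def2-SVP in the gas phase stands at 19.6 kcal/mol below the complex of the two partners; C1-C4 is 1.56 Å long (bond order 0.95), B7-O9 is 1.36 Å long (1.11), C8-B7 is 2.39 Å long (0.11).

The point at 98% of that stretch is not the path's end: its energy stands 12.6 kcal/mol above the minimum at the product end of the path. The calculation gives a reaction energy in electronic energy between the minima at the two ends of the path at B3LYP-D3(BJ)/def2-SVP in the gas phase that comes to -32.2 kcal/mol.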